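`COC[C:6]#[N+:1][CH-:5]/[C:7](C(F)(F)F)=[N:9]/C`

A: One bond has to be made, C6-N9, and none has to be broken outright, in the step `COC[C:6]#[N+:1][CH-:5]/[C:7](C(F)(F)F)=[N:9]/C>>COC[c:6]1[n:9](C)[c:7](C(F)(F)F)[cH:5][n:1]1`.

B: What happens to the bonds around it?

A: On the left, C6 and N1 share a triple bond, with a formal plus charge on N1 and a formal minus charge on C5. The methyl group sits on N9, the trifluoromethyl group on C7, and the methoxymethyl group on C6. C7-N9 is drawn double on the left, and it drops to a single bond. C5-C7 rises to a double bond, and the C6-N1 triple bond drops to a double bond.

B: Which atoms end up in the ring?

A: C6, N1, C5, C7 and N9, with N9 closing back onto C6. The product on the right is a five-membered ring.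

A: The step drawn here, read from left to right, is a ring closure of a C-imidoyl nitrile ylide to an imidazole.

B: How high is the barrier? Is it one number, or does the same saddle point carry a different figure at each level? What does a continuum solvent do to it?

A: Take one setting to begin with: the setting, unless another is named: electronic energy, ωB97M-V/def2-TZVP//B3LYP-D3(BJ)/def2-SVP, the gas phase, with a barrier measured from the reactant at its lowest located minimum. The saddle point then stands at a barrier that comes to 1.2 kcal/mol above the reactant at its lowest located minimum, in electronic energy at ωB97M-V/def2-TZVP//B3LYP-D3(BJ)/def2-SVP in the gas phase.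

B: What do other levels give on the same geometries?

A: With the saddle point and the minima on both sides kept as optimised at B3LYP-D3(BJ)/def2-SVP, the barrier in electronic energy above the reactant at its lowest located minimum in the gas phase comes to 2.2 kcal/mol at B3LYP-D3(BJ)/def2-SVP, 2.7 kcal/mol at M06-2X/def2-TZVP, 2.1 kcal/mol at PBE0-D3(BJ)/def2-SVP, 1.9 kcal/mol at ωB97X-D/def2-TZVP and 1.2 kcal/mol at ωB97M-V/def2-TZVP.

B: Now each of them against the level that made the geometries.

A: In the calculation, going from B3LYP-D3(BJ)/def2-SVP to M06-2X/def2-TZVP//B3LYP-D3(BJ)/def2-SVP, in electronic energy in the gas phase, moves the barrier, counted from the reactant at its lowest located minimum, by 0.5 kcal/mol: the two values count as about the same. Next, going from B3LYP-D3(BJ)/def2-SVP to PBE0-D3(BJ)/def2-SVP//B3LYP-D3(BJ)/def2-SVP, in electronic energy in the gas phase, moves the barrier, counted from the reactant at its lowest located minimum, by 0.1 kcal/mol: the two values count as about the same. Then, going from B3LYP-D3(BJ)/def2-SVP to ωB97X-D/def2-TZVP//B3LYP-D3(BJ)/def2-SVP, in electronic energy in the gas phase, moves the barrier, counted from the reactant at its lowest located minimum, by 0.3 kcal/mol: the two values count as about the same.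

B: What about the solvent models?

A: Going from the gas phase to a conductor-like polarizable continuum model of acetonitrile at B3LYP-D3(BJ)/def2-SVP, in electronic energy, moves the barrier, counted from the reactant at its lowest located minimum, by 0.5 kcal/mol: the two values count as about the same.

B: And the second model of that solvent?

A: Going from the gas phase to the SMD (solvation model based on density) continuum model of acetonitrile at B3LYP-D3(BJ)/def2-SVP, in electronic energy, moves the barrier, counted from the reactant at its lowest located minimum, by 0.7 kcal/mol: the two values count as about the same.

B: Now the other solvent.

A: Going from the gas phase to a conductor-like polarizable continuum model of toluene at B3LYP-D3(BJ)/def2-SVP, in electronic energy, moves the barrier, counted from the reactant at its lowest located minimum, by 0.3 kcal/mol: the two values count as about the same. With its second model, going from the gas phase to the SMD (solvation model based on density) continuum model of toluene at B3LYP-D3(BJ)/def2-SVP, in electronic energy, moves the barrier, counted from the reactant at its lowest located minimum, by 0.5 kcal/mol: the two values count as about the same.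

B: Where does the step lead?

A: The ring closure has a reaction energy of -58.6 kcal/mol between the minima at the two ends of the path, in electronic energy at B3LYP-D3(BJ)/def2-SVP in the gas phase. It also has a reaction energy of -66.4 kcal/mol between the minima at the two ends of the path, in electronic energy at ωB97M-V/def2-TZVP//B3LYP-D3(BJ)/def2-SVP in the gas phase.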